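Start with the bonds that have to be made and broken, named by their atom labels, and read them off this reaction: `O=c1o[cH:8][cH:3][cH:5][c:1]1F.CS[C:2]#[CH:4]>>CS[C:2]1=[CH:4][C@:1]2(F)C(=O)O[C@H:8]1[CH:3]=[CH:5]2`. The step drawn here, read from left to right, is a Diels-Alder reaction of a 2-pyrone with an alkyne. Which bonds are new? Two bonds form, C1-C4 and C8-C2, and as drawn no bond breaks. What does each molecule bring to those bonds? In the pyrone, C1 bears a fluorine atom and stands next to the carbonyl carbon, while C8 bears one hydrogen and is bonded to the ring oxygen. In the alkyne, C2 bears a methylthio group and C4 bears a hydrogen. And what happens to the bonds you already have? C4-C2 is a triple bond in the alkyne and a double bond in the product. C1-C5 drops to a single bond, C3-C8 drops to a single bond, and C5-C3 rises to a double bond. What do you get? The product has a six-membered carbon ring, C1, C4, C2, C8, C3 and C5, bridged between C1 and C8 by the lactone unit. Barriers are heights above the separated molecules; the barriers told here are electronic energies, all at B3LYP-D3(BJ)/def2-SVP; the structures are the gas-phase ones throughout, and a solvent model is laid on them in single-point calculations. For this step a barrier of 14.5 kcal/mol in the gas phase stands beside one of 16.3 kcal/mol in a conductor-like polarizable continuum model of acetonitrile, and the shift is +1.8 kcal/mol. Taking the 389 counted steps of the class together, the same change of medium shifts the barrier by +1.3 kcal/mol in the median, and by +0.4 kcal/mol to +2.2 kcal/mol in eight of ten; this step, itself counted, lies within that span. As for a further step of this class, to get the barrier in the conductor-like model of acetonitrile, add 1.3 kcal/mol to the one in the gas phase, plus or minus 0.9 kcal/mol (so far does the span reach from its median); the margin is as wide as the shift scatters in the class and says nothing of a model's accuracy; with 0.9 kcal/mol of margin on 1.3 kcal/mol, eight cases of ten share the sign of the shift, while its size runs from +0.4 kcal/mol to +2.2 kcal/mol. For the step at hand, 14.5 kcal/mol plus 1.3 kcal/mol gives 15.8 kcal/mol; computed in the conductor-like model of acetonitrile, the barrier is 16.3 kcal/mol, and that leaves 0.5 kcal/mol, inside the margin; had nothing been added, 1.8 kcal/mol would lie between the two.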